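How much of the new ring already exists at the saddle point of this step? We write the reaction on the board: `C[C:8]#[N+:3][N-:1]c1ccc(F)cc1.c1csc([CH:2]=[O:7])c1>>C[C:8]1=[N:3][N:1](c2ccc(F)cc2)[C@@H:2](c2cccs2)[O:7]1`. As drawn, from left to right, this step is a 1,3-dipolar cycloaddition of a nitrile imine to a carbonyl group. Partner A is `C[C:8]#[N+:3][N-:1]c1ccc(F)cc1`, which bears N1, N3 and C8, and partner B is `[O:7]=[CH:2]c1cccs1`, which bears C2 and O7.

Let us read the drawing slowly. In partner A, C8 carries a methyl group and is joined to N3, N3 is joined to N1, and N1 carries a fluorophenyl ring. In partner B, C2 carries a thiophene ring and is doubly bonded to O7. Two bonds form, C8-O7 and N1-C2, and these close a five-membered ring of C8, N3, N1, C2 and O7. O7-C2 drops to a single bond. C8-N3 is drawn triple on the left and double on the right. How far has each new bond come at the saddle point, and which partner gives electrons?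

We start with the geometry. At the saddle point the reacting atoms form a ring of five atoms, and the optimised structure has 2.01 Å for C8-O7 and 2.27 Å for N1-C2 at the transition state. The closed ring has a C8-O7 distance of 1.37 Å at the product end of the path and an N1-C2 distance of 1.47 Å.

Now we need a measure of bonding. The charges are IAO charges and the bond orders are of Wiberg's kind, in the IAO basis, at B3LYP-D3(BJ)/def2-SVP. In the calculation, C8-O7 has made 26% of its change in bond order at the transition state, and N1-C2 has made 27% of its change in bond order. At the transition state, N1-C2 and C8-O7 are about equally far along, and the transition state is early. The path runs in one stage.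

What remains of the bonds of the two partners? We find a bond order of 2.16 for C8-N3 at the transition state, a bond order of 1.53 for O7-C2 and a bond order of 1.28 for N3-N1.

Which way do the electrons go? The gap from the HOMO of partner B to the LUMO of partner A at B3LYP-D3(BJ)/def2-SVP, 6.0 eV, is larger than the gap from the HOMO of partner A to the LUMO of partner B at B3LYP-D3(BJ)/def2-SVP, 3.4 eV. At the saddle point, partner A has given up 0.14 e of charge at the transition state, and partner B has taken up 0.14 e of charge at the transition state.

How high is the climb, and where does it end? What follows is free energy (low modes after Grimme, 1 M) at ωB97M-V/def2-TZVP on geometries from B3LYP-D3(BJ)/def2-SVP in the gas phase, with each barrier counted from the complex of the two partners, wherever nothing else is named. The calculation gives a barrier of 12.8 kcal/mol above the complex of the two partners, in free energy (low modes after Grimme, 1 M) at ωB97M-V/def2-TZVP//B3LYP-D3(BJ)/def2-SVP in the gas phase. For the whole step it finds a -41.1 kcal/mol reaction energy between the minima at the two ends of the path, in free energy (low modes after Grimme, 1 M) at ωB97M-V/def2-TZVP//B3LYP-D3(BJ)/def2-SVP in the gas phase.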